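I begin with the drawing: `CC[C:8]#[N+:4][O-:5].Cl[CH:6]=[CH2:7]>>CC[C:8]1=[N:4][O:5][CH2:7][C@@H:6]1Cl`. An ethyl group sits on C8. C8 is triple-bonded to N4, which carries the positive formal charge, and N4 is joined to O5, which carries the negative one. On the other partner, the chlorine sits on C6, and C7 is a bare methylene end.

Now I commit to the bonds. Two bonds must form: C8-C6 and O5-C7. C6-C7 drops to a single bond. C8-N4 is drawn triple on the left and double on the right. In the product, C8, N4, O5, C7 and C6 make a ring of five atoms.

The step drawn here, read from left to right, is a 1,3-dipolar cycloaddition of a nitrile oxide to an alkene.

The forecaster reasoned that the chlorine on C6 would cost a small penalty beside the new bond at C8. It thought the ethyl group on C8 would add a little to the barrier. The chlorine was expected to help the attack at C8 only slightly. The forecaster reasoned that trading two pi bonds for two sigma bonds would release a great deal of energy. It expected the loss of charge separation and the new ring to add to that.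

I need my terms fixed now: the level is ωB97M-V/def2-TZVP//B3LYP-D3(BJ)/def2-SVP in the gas phase, the energies are given in electronic energy and a barrier is counted from the separated molecules, unless something else is named. I go to the saddle point, where the calculation has a barrier that comes to 14.8 kcal/mol above the separated molecules, in electronic energy at ωB97M-V/def2-TZVP//B3LYP-D3(BJ)/def2-SVP in the gas phase. The blind forecast of 14.5 kcal/mol for the barrier in electronic energy above the separated molecules at ωB97M-V/def2-TZVP//B3LYP-D3(BJ)/def2-SVP in the gas phase was 0.3 kcal/mol too low, which counts as a hit.

Where does the count start? The two partners can also sit together as a complex. From that complex I get a barrier that comes to 19.4 kcal/mol above the complex of the two partners, in electronic energy at ωB97M-V/def2-TZVP//B3LYP-D3(BJ)/def2-SVP in the gas phase. I check the gap between the two zeros: counted from the complex of the two partners the barrier in electronic energy at B3LYP-D3(BJ)/def2-SVP in the gas phase is 7.1 kcal/mol higher than counted from the separated molecules. One caution: in a basis of this size each partner borrows the other's basis functions once the two are close, which lowers the complex and the transition state by a few kcal/mol against the separated molecules (basis-set superposition).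

That settles the zero. I keep the geometries and change the method.

Side by side, the barrier in electronic energy above the separated molecules in the gas phase, always with the saddle point and the minima on both sides as optimised at B3LYP-D3(BJ)/def2-SVP, comes to 10.2 kcal/mol at B3LYP-D3(BJ)/def2-SVP, 15.7 kcal/mol at B3LYP/6-31G(d), 17.8 kcal/mol at M06-2X/def2-TZVP, 15.3 kcal/mol at ωB97X-D/6-311+G(d,p) and 14.8 kcal/mol at ωB97M-V/def2-TZVP. I take the shifts one at a time. To begin, going from B3LYP-D3(BJ)/def2-SVP to B3LYP/6-31G(d)//B3LYP-D3(BJ)/def2-SVP, in electronic energy in the gas phase, raises the barrier, counted from the separated molecules, by 5.5 kcal/mol. Next, going from B3LYP-D3(BJ)/def2-SVP to ωB97X-D/6-311+G(d,p)//B3LYP-D3(BJ)/def2-SVP, in electronic energy in the gas phase, raises the barrier, counted from the separated molecules, by 5.1 kcal/mol. Then, going from B3LYP-D3(BJ)/def2-SVP to M06-2X/def2-TZVP//B3LYP-D3(BJ)/def2-SVP, in electronic energy in the gas phase, raises the barrier, counted from the separated molecules, by 7.6 kcal/mol.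

Where does the step lead? I land on a reaction energy that comes to -43.4 kcal/mol between the minima at the two ends of the path, in electronic energy at ωB97M-V/def2-TZVP//B3LYP-D3(BJ)/def2-SVP in the gas phase. I also note a reaction energy that comes to -35.6 kcal/mol between the minima at the two ends of the path, in electronic energy at B3LYP-D3(BJ)/def2-SVP in the gas phase. I finish with a reaction energy that comes to -48.1 kcal/mol between the separate, relaxed molecules of the two sides, in electronic energy at ωB97M-V/def2-TZVP//B3LYP-D3(BJ)/def2-SVP in the gas phase. The blind forecast of -44.0 kcal/mol for the reaction energy in electronic energy between the separate, relaxed molecules of the two sides at ωB97M-V/def2-TZVP//B3LYP-D3(BJ)/def2-SVP in the gas phase was 4.1 kcal/mol too high.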